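`COC(=O)[N:9]=[N+:1]=[N-:8].CC(C)C[CH:3]=[CH2:4]`

The ester group sits on N9, the azide nitrogen at one end of the chain. N8 stands bare at the other end. N1 is the middle nitrogen. On the alkene, C3 carries the isobutyl branch and C4 is a plain methylene end. I write the step down: `COC(=O)[N:9]=[N+:1]=[N-:8].CC(C)C[CH:3]=[CH2:4]>>COC(=O)[N:9]1[N:1]=[N:8][C@H:3](CC(C)C)[CH2:4]1`. Two bonds form, N9-C4 and N8-C3. I count a five-membered ring in the product, with N9, N1, N8, C3 and C4 in it. C4-C3 drops to a single bond. N9-N1 drops to a single bond. The step drawn here, read from left to right, is a 1,3-dipolar cycloaddition of an azide to an alkene.

How high should the barrier be? One would expect the ester group to make the azide electron-poor. The forecaster reasoned that the azide would then be the electrophilic partner. It reasoned that the alkene would serve as the donor. That pairing should give a barrier lower than that of an alkyl azide with an unactivated alkene. The forecaster thought that some lost conjugation between azide and ester would offset part of that gain. The whole step should also release energy. One pi bond of the alkene and one of the azide would give way to two nitrogen-carbon sigma bonds in a five-membered ring.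

I leave that there and turn to the calculation. I fix the ground: here the level is ωB97M-V/def2-TZVP//B3LYP-D3(BJ)/def2-SVP in the gas phase, energies are told in electronic energy and a barrier is measured from the separated molecules, save where something else is named. The calculation gives a barrier that comes to 20.8 kcal/mol in electronic energy above the separated molecules at ωB97M-V/def2-TZVP//B3LYP-D3(BJ)/def2-SVP in the gas phase. The blind forecast of 20.0 kcal/mol for the barrier in electronic energy above the separated molecules at ωB97M-V/def2-TZVP//B3LYP-D3(BJ)/def2-SVP in the gas phase proved 0.8 kcal/mol too low, which counts as a hit.

That is one number for one saddle point. I now walk through the other kinds of energy, one term at a time. Zero-point energy comes in, and I write down a barrier that comes to 21.9 kcal/mol in electronic energy with zero-point energy above the separated molecules at ωB97M-V/def2-TZVP//B3LYP-D3(BJ)/def2-SVP in the gas phase. Enthalpy is next, and I note a barrier that comes to 21.4 kcal/mol in enthalpy above the separated molecules at ωB97M-V/def2-TZVP//B3LYP-D3(BJ)/def2-SVP in the gas phase.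

Next comes the activation term that enters a rate: the gap between the saddle point and the reactants in their standard state, with heat and thermal motion counted at a set temperature. I commit to the harmonic treatment and get a barrier that comes to 33.9 kcal/mol in free energy (harmonic, 1 atm) above the separated molecules at ωB97M-V/def2-TZVP//B3LYP-D3(BJ)/def2-SVP in the gas phase. Now the low modes get their own treatment, and I find a barrier that comes to 35.2 kcal/mol in free energy (low modes after Grimme, 1 atm) above the separated molecules at ωB97M-V/def2-TZVP//B3LYP-D3(BJ)/def2-SVP in the gas phase. The standard state is the last term on my list. With the same low modes I write a barrier that comes to 33.3 kcal/mol in free energy (low modes after Grimme, 1 M) above the separated molecules at ωB97M-V/def2-TZVP//B3LYP-D3(BJ)/def2-SVP in the gas phase. The harmonic counterpart is a barrier that comes to 32.0 kcal/mol in free energy (harmonic, 1 M) above the separated molecules at ωB97M-V/def2-TZVP//B3LYP-D3(BJ)/def2-SVP in the gas phase.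

Every count up to here starts from the separated molecules. Where else can the count start? The two partners also form a complex at the reactant end of the path. From that complex I get a barrier that comes to 24.9 kcal/mol in electronic energy above the complex of the two partners at ωB97M-V/def2-TZVP//B3LYP-D3(BJ)/def2-SVP in the gas phase. In free energy I write a barrier that comes to 27.0 kcal/mol in free energy (low modes after Grimme, 1 atm) above the complex of the two partners at ωB97M-V/def2-TZVP//B3LYP-D3(BJ)/def2-SVP in the gas phase. How far apart do the two zeros lie? Counted from the complex of the two partners the barrier in electronic energy at B3LYP-D3(BJ)/def2-SVP in the gas phase is 6.0 kcal/mol higher than counted from the separated molecules. Keep basis-set superposition in mind: with a double-zeta basis, partners that sit close use each other's basis functions, so the complex and the saddle point both come out a few kcal/mol too low relative to the separated molecules.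

Now I go to where the step leads. The step has a reaction energy of -32.2 kcal/mol in electronic energy between the separate, relaxed molecules of the two sides at ωB97M-V/def2-TZVP//B3LYP-D3(BJ)/def2-SVP in the gas phase. The overall energy change: the blind forecast of -30.0 kcal/mol for the reaction energy in electronic energy between the separate, relaxed molecules of the two sides at ωB97M-V/def2-TZVP//B3LYP-D3(BJ)/def2-SVP in the gas phase proved 2.2 kcal/mol too high. The path has a reaction energy of -26.1 kcal/mol in electronic energy between the minima at the two ends of the path at ωB97M-V/def2-TZVP//B3LYP-D3(BJ)/def2-SVP in the gas phase. The path also shows a reaction energy of -22.9 kcal/mol in electronic energy between the minima at the two ends of the path at B3LYP-D3(BJ)/def2-SVP in the gas phase.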